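The forecaster had the drawn structures, the list of bonds that change, the level of theory and the medium, and no number of the calculation. The reaction is `Cl[c:5]1o[cH:6][cH:3][cH:2]1.O=C1C=C(Cl)C(=O)[CH:9]=[CH:1]1>>O=C1C=C(Cl)C(=O)[C@H:9]2[C@:5]3(Cl)O[C@@H:6]([CH:3]=[CH:2]3)[C@@H:1]12`, and partner A is `Cl[c:5]1[cH:2][cH:3][cH:6]o1`, which bears C2, C3, C5 and C6, and partner B is `O=C1[CH:1]=[CH:9]C(=O)C(Cl)=C1`, which bears C1 and C9. Partner A is a five-membered ring of one oxygen and four carbons, with a chlorine on C5 and hydrogens on C2, C3 and C6. Partner B is a six-membered ring with two carbonyl groups; one of its ring double bonds carries a chlorine, and the other, C9-C1, carries only hydrogens. In the product C5-C9 forms and C6-C1 forms, and the oxygen of partner A is left as a bridge between C5 and C6. As drawn, C2-C3 rises to a double bond, while C5-C2, C3-C6 and C9-C1 each drop to a single bond. The reacting atoms make up a ring of six atoms at the transition state, and the path treated is the endo one.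

On the barrier, the forecaster reasoned from both molecules. The forecaster judged partner B a good partner, because the two carbonyl groups and the chlorine were thought to pull density away from C9 and C1. Partner A was expected to be reluctant, since its ring stabilisation would have to be given up. The forecaster thought that the chlorine on C5 would further weaken it as a donor. The barrier was therefore expected to fall between that of an open-chain diene with the same quinone and that of an unactivated alkene.

On the lengths, the forecaster argued from the chlorine on C5. The approach of C9 to that carbon was expected to be hampered in space and electronically, compared with the approach of C1 to the unsubstituted C6. C6-C1 should then be the shorter contact at the transition state, and C5-C9 was expected to trail it. On the position of the transition state, the forecaster assumed that the addition would be close to thermoneutral. It reasoned that the transition state should then be neither early nor late, and its guess was central.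

Geometry comes before energy. The optimised saddle point has C5-C9 at 2.17 Å at the transition state. For this contact, the forecast of 2.45 Å for C5-C9 is 0.28 Å longer than the calculated value. The other new bond appears there as C6-C1 at 1.98 Å. The forecast of 2.15 Å for C6-C1 is 0.17 Å longer than the calculated value. At the far end the path arrives at C5-C9 at 1.59 Å at the product end of the path and C6-C1 at 1.58 Å.

How far the bonds have come is a matter of bond orders, for which a convention is needed: charges are IAO charges and bond orders are Wiberg bond orders in the IAO basis, at B3LYP-D3(BJ)/def2-SVP. In these terms C5-C9 has covered 41% of the way to its product bond order at the transition state, and C6-C1 has covered 55% of the way to its product bond order. For the pair, the two forming bonds have made 48% of their change in bond order on average. Where the saddle point lies along the path: the blind forecast that the transition state would be central holds: this is a central transition state. The electrons move between the molecules as well: partner A has given up 0.21 e of charge at the transition state.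

The energies need their own convention: what follows is electronic energy at ωB97M-V/def2-TZVP on geometries from B3LYP-D3(BJ)/def2-SVP in the gas phase wherever nothing else is named, with each barrier counted from the separated molecules. The product side is reached with a reaction energy in electronic energy between the separate, relaxed molecules of the two sides at ωB97M-V/def2-TZVP//B3LYP-D3(BJ)/def2-SVP in the gas phase that comes to -13.6 kcal/mol. In electronic energy at this level, the addition lies further downhill than the forecaster's guess of close to thermoneutral. At the level of the geometries the climb can be taken apart: the 25.8 kcal/mol of electronic energy to distort partner A, the 13.8 kcal/mol of electronic energy to distort partner B and the electronic interaction energy of -28.8 kcal/mol between them add up to the barrier of 10.8 kcal/mol in electronic energy above the separated molecules at B3LYP-D3(BJ)/def2-SVP in the gas phase. With the energies refined on those geometries, the calculation arrives at a 13.6 kcal/mol barrier in electronic energy above the separated molecules at ωB97M-V/def2-TZVP//B3LYP-D3(BJ)/def2-SVP in the gas phase. On the height of this climb, the blind forecast of 17.0 kcal/mol for the barrier in electronic energy above the separated molecules at ωB97M-V/def2-TZVP//B3LYP-D3(BJ)/def2-SVP in the gas phase lies 3.4 kcal/mol over the calculated value.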